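Which groups sit on or next to the reacting atoms of `CC[N:8]=[N+:2]=[N-:3].c1ccc(C[C:1]#[CH:4])nc1>>CC[n:8]1[n:2][n:3][c:1](Cc2ccccn2)[cH:4]1`?

In ethyl azide, the ethyl group sits on N8, N2 stands between N8 and N3, and N3 is the open end of the nitrogen chain, with no further group on it. In the alkyne, C4 carries a hydrogen atom. C1 carries a methylene group, which links it to a pyridine ring at the ring carbon next to the ring nitrogen.

The step drawn here, read from left to right, is a 1,3-dipolar cycloaddition of an azide to an alkyne.

What molecule stands on the product side? It is a triazole: a five-membered ring of three nitrogen atoms and two carbon atoms, with an ethyl group on one ring nitrogen and a pyridylmethyl group on one ring carbon.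

Which bonds are new? N8-C4 forms, and N3-C1 forms. The nitrogen bearing the ethyl group is now bonded to the carbon bearing hydrogen, and the open end of the nitrogen chain is bonded to the carbon bearing the methylene group.

Which bonds are gone? None, as drawn. C4-C1, triple in the alkyne, and N8-N2 and N2-N3, double in the azide, stand as ring bonds in the product. N2 and N3 carry formal charges in the azide and none in the product.

The energies are electronic, in the gas phase; each reaction energy is taken between the separate, relaxed molecules of the two sides; the two levels differ in how the energy is computed, not in the structures: the geometries are those of B3LYP-D3(BJ)/def2-SVP. The reaction energy of this step is -70.5 kcal/mol at B3LYP/def2-SVP, -76.1 kcal/mol at B3LYP-D3(BJ)/def2-SVP; that is a shift of -5.6 kcal/mol. Within the class, over 427 counted steps, shifts run from -8.2 kcal/mol to -5.3 kcal/mol in eight cases of ten, with a median of -6.7 kcal/mol; among those counted, this step lies inside that span. For a further step of this class, its reaction energy at B3LYP/def2-SVP less 6.7 kcal/mol stands for the one at B3LYP-D3(BJ)/def2-SVP, give or take 1.5 kcal/mol (how far that span reaches from its median); the margin is on the shift between the two levels alone, not on how accurate either level is. This step by the rule: -70.5 kcal/mol less 6.7 kcal/mol comes to -77.2 kcal/mol; the calculation at B3LYP-D3(BJ)/def2-SVP has -76.1 kcal/mol, 1.1 kcal/mol away, inside the margin.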